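The forecaster starts from the structures and the list of changing bonds, and from nothing that the calculation produced: no energy, no length, no bond order and no charge. The reaction in view is `C/[N:2]=[C:3](N)/[C:6](C)=[C:1](\C)N>>C[N:2]1[C:3](N)=[C:6](C)[C:1]1(C)N`. In the open chain, N2 is double-bonded to C3, C6 is double-bonded to C1, and a single bond joins C3 to C6. C1 bears a methyl group and an amino group, C3 bears an amino group, and C6 and N2 each bear a methyl group. C1 and N2 are the two ends of this four-atom chain, so joining them closes a four-membered ring. C1-N2 forms, C6-C1 drops to a single bond, C3-C6 rises to a double bond and C3-N2 drops to a single bond.

The forecaster reasoned that this closure would be a four-electron electrocyclic process. The forecaster argued that the ring would give up the conjugation of the open chain and that the closure would be uphill. The forecaster inferred that a transition state for an uphill step should resemble the product and be late. The forming C1-N2 bond should already be fairly short at that point, on its way from the nonbonded separation to a ring bond. The forecaster thought that the amino group on C1 would soften the barrier as a donor on a reacting terminus. The second amino group and the methyl group on N2 were thought to make the lost conjugation less valuable. The forecaster concluded that the barrier should lie above typical concerted pericyclic values and below that of an unsubstituted diene closing to a cyclobutene.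

The calculation now takes over. The path has a single stage. Barriers are counted from the minimum at the reactant end of the path; unless something else is named they are given in electronic energy, in the gas phase, at ωB97M-V/def2-TZVP//B3LYP-D3(BJ)/def2-SVP. The climb along this path is a barrier in electronic energy above the minimum at the reactant end of the path at ωB97M-V/def2-TZVP//B3LYP-D3(BJ)/def2-SVP in the gas phase that comes to 33.9 kcal/mol. The blind forecast of 36.0 kcal/mol for the barrier in electronic energy above the minimum at the reactant end of the path at ωB97M-V/def2-TZVP//B3LYP-D3(BJ)/def2-SVP in the gas phase lies 2.1 kcal/mol over the calculated value. Next comes a reaction energy of 17.3 kcal/mol in electronic energy between the minima at the two ends of the path at ωB97M-V/def2-TZVP//B3LYP-D3(BJ)/def2-SVP in the gas phase.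

For the bond that closes the ring, the optimised structures have C1-N2 at 1.55 Å at the product end of the path and C1-N2 at 2.06 Å at the transition state. The forecast of 2.05 Å for C1-N2 is 0.01 Å shorter than the calculated value and counts as a hit.

The electronic picture of the closure needs its own convention: bond orders are Wiberg bond orders in the IAO basis and charges are IAO charges, at B3LYP-D3(BJ)/def2-SVP. The carbon end of the new bond shows a charge of 0.16 e on C1 at the reactant end of the path beside a charge of 0.26 e on C1 at the transition state. At the nitrogen end the pair is a charge of -0.39 e on N2 at the reactant end of the path and a charge of -0.40 e on N2 at the transition state. The three bonds of the old chain stand at a bond order of 1.11 for C6-C1, a bond order of 1.43 for C3-C6 and a bond order of 1.30 for C3-N2. The new bond shows a bond order of 0.43 for C1-N2. C1-N2 has covered 46% of the way to its product bond order. As for the position along the path, the blind forecast that the transition state would be late does not hold: this is a central transition state.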